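Take the reaction as drawn, `COC(OC)[C:10]#[N+:3][N-:7][C:1]1=[C:5]([CH3:6])CCC1>>COC(OC)/[CH:10]=[N:3]/[N:7]=[C:1]1/CCC[C:5]1=[CH2:6]`, and look at what sits on the atoms that react. What do you find at C6? It is a methyl carbon on C5, and C5 is double-bonded to C1. C1 and C5 belong to a five-membered ring of carbon atoms. And at the far end of the chain? C10 carries a carbon with two methoxy groups and is triple-bonded to N3, which is joined to N7, and N7 is joined to C1. As drawn, from left to right, this step is a [1,6] shift of hydrogen from a methyl group, cis to the dipole on the far carbon of the vinyl group, to the nitrile carbon of an N-vinyl nitrile imine, giving an azine. This shift is one of two rival steps of this nitrile imine, and this calculation does not show it to beat the other, ring closure to a 4H-pyrazole. Which bonds change, then? H6 passes from C6 to C10: H6-C6 breaks and H6-C10 forms. C6-C5 rises to a double bond, which gives the ring a methylene end. C5-C1 drops to a single bond. C1-N7 rises to a double bond. N3-C10 is drawn triple on the left and double on the right. What about the formal charges? On the left you see a positive charge on N3 and a negative charge on N7, and the right-hand structure carries none. The geometries are those optimised in the gas phase, and a solvent model enters by single-point energies on them; all barriers rest on electronic energies from B3LYP-D3(BJ)/def2-SVP; the zero of every barrier is the reactant at its lowest located minimum. From the gas phase to a conductor-like polarizable continuum model of toluene this step's barrier goes from 22.2 kcal/mol to 21.3 kcal/mol: a change of -0.9 kcal/mol. In the class as counted, 99 steps, the shift of the barrier has -0.3 kcal/mol as its median and -0.5 kcal/mol to -0.1 kcal/mol as the span of eight in ten; this step is one of the counted; it lies below that span. For a further step that belongs to this class, its barrier in the gas phase less 0.3 kcal/mol stands for the one in the conductor-like model of toluene; the margin on that is 0.2 kcal/mol, the span's greatest distance from the median; that margin is on the change of medium alone; the margin of this class is larger than half of its median shift (0.2 kcal/mol against 0.3 kcal/mol): in eight of ten counted steps the barrier shifts the same way, by -0.5 kcal/mol at one end and -0.1 kcal/mol at the other, so the class gives the direction and not the size. Worked through for this step, 22.2 kcal/mol less 0.3 kcal/mol equals 21.9 kcal/mol, while the conductor-like model of toluene gives 21.3 kcal/mol, and that leaves 0.6 kcal/mol, outside the margin; had nothing been taken off, 0.9 kcal/mol would lie between the two.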